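`CC(=O)[C@H:6]1[CH:5]=[C:9](C(F)(F)F)[O:3]1>>CC(=O)/[CH:6]=[CH:5]/[C:9](C(F)(F)F)=[O:3]`

`FC(F)(F)[C:9]1=[CH:5][C@@H:6](C2CC2)[O:3]1>>FC(F)(F)[C:9](/[CH:5]=[CH:6]/C1CC1)=[O:3]`

The two reactions shown share their class: either one, taken from left to right as drawn, is a four-electron ring opening of a 2H-oxete.

The acetyl member and the cyclopropyl member share a trifluoromethyl group on C9, and in both the atoms O3, C5, C6 and C9 carry the bonds that change. The left-hand side of each is a four-membered ring of one oxygen and three carbons, with one double bond in the ring. The ring runs from O3 to C6, on to C5 and C9, and back to O3, with the double bond between C5 and C9. On the right-hand side of each the ring is open: a chain with a carbonyl group at C9, O3 as its oxygen, and C5 and C6 as the next two carbons. In both members O3-C6 is lost, O3-C9 rises to a double bond, C5-C6 rises to a double bond, and C9-C5 drops to a single bond. The one group that is changed is an acetyl group in the acetyl member and a cyclopropyl group in the cyclopropyl member. On each side it sits directly on an atom whose bonds change: on the left on the ring carbon C6, bonded to O3 and C5, and on the right on C6 as one end of the C5-C6 double bond.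

Lower means more negative or less positive, and a lower member is named only where the two differ by more than 1.0 kcal/mol; only the kind of energy changes; level and medium stay B3LYP-D3(BJ)/def2-SVP and the gas phase; the structures of reactants and products were optimised once, at B3LYP-D3(BJ)/def2-SVP, and their harmonic frequencies come from that level too; both reaction energies are defined alike: the difference between the reactant and the product, each at its lowest located minimum, with the left-hand side subtracted; in the free energies the temperature is 298.15 K and each molecule is an ideal gas at 1 atm.

In electronic energy the reaction energy of the acetyl member is -28.6 kcal/mol and that of the cyclopropyl member -30.8 kcal/mol; the cyclopropyl member's reaction energy is the lower of the two, by 2.2 kcal/mol.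

For the reaction energy in free energy the calculation returns -29.8 kcal/mol for the acetyl member and -32.3 kcal/mol for the cyclopropyl member; the cyclopropyl member's reaction energy is the lower of the two, by 2.5 kcal/mol.

The difference, the cyclopropyl member's reaction energy less the acetyl member's, is what a formal exchange would cost or give: the cyclopropyl member's reaction forwards together with the acetyl member's backwards.

From electronic energy to free energy, -1.2 kcal/mol is the shift of the acetyl member's reaction energy and -1.5 kcal/mol that of the cyclopropyl member's: the difference goes from -2.2 kcal/mol to -2.5 kcal/mol, a change of 0.3 kcal/mol.

For 368 pairs from 264 reactions of the class, the median sizes are 1.4 kcal/mol for the shift of a reaction energy and 0.4 kcal/mol for the change of a difference; in eight pairs out of ten the change stays at 0.7 kcal/mol or less; a lower member is named in electronic energy in 303 pairs; in free energy that member stays lower in 290, gives way in none, and the call is too close in 13; this pair was itself counted.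

On a further pair from this class, take the difference as it stands in electronic energy and use that value in free energy: eight pairs out of ten stay within 0.7 kcal/mol; in 290 of the 303 ranked pairs the lower member stays the same; single reaction energies are shifted at least twice as much, 1.4 kcal/mol against 0.4 kcal/mol in the median; the accuracy of the harmonic treatment is not what these counts test.

For this pair the rule is off by 0.3 kcal/mol, a miss within the 0.7 kcal/mol that covers eight pairs in ten; and the cyclopropyl member keeps the lower reaction energy from electronic energy to free energy.

How often such an estimate holds was counted on some computed cases of the class; for further cases it may hold less often.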